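`C/C(c1ccco1)=[C:4]1/[CH2:9][C:5](=O)[O:6]1`

Reading the drawing: the carbon double-bonded to C4 carries a methyl group and a furan ring, the furan joined through a carbon next to its oxygen, while C9 is a methylene: `C/C(c1ccco1)=[C:4]1/[CH2:9][C:5](=O)[O:6]1>>CC(c1ccco1)=[C:4]=[CH2:9].O=[C:5]=[O:6]`.

As drawn, from left to right, this step is a loss of carbon dioxide from a 4-alkylidene beta-lactone to an allene.

The reactant holds a four-membered ring of C4, C9, C5 and O6. C4 is the ring carbon with the exocyclic double bond, and its ring neighbours are C9 and O6. C5 is the carbonyl carbon, bonded to C9 and O6 as well as to its exocyclic oxygen. Two bonds break: C9-C5 and O6-C4. Two molecules come out of the ring. One is carbon dioxide, built from C5, O6 and the carbonyl oxygen, and in it C5-O6 rises to a double bond. The other is the allene, with C4 as its middle carbon and C9 as its methylene end, and there C9-C4 rises to a double bond. The third allene carbon is the one with the methyl group and the furan ring.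

All barriers rest on electronic energies from B3LYP-D3(BJ)/def2-SVP; barriers are heights above the reactant at its lowest located minimum; every structure stays as optimised in the gas phase; a solvent model changes the energy alone. From the gas phase to a conductor-like polarizable continuum model of acetonitrile this step's barrier goes from 49.5 kcal/mol to 46.9 kcal/mol, and the shift is -2.6 kcal/mol. In the class as counted, 60 steps, the barrier shifts by a median of -2.1 kcal/mol, in eight of ten steps by -3.6 kcal/mol to -0.5 kcal/mol; this step is one of the counted; it lies within that span. For a further step that belongs to this class, the barrier in the gas phase less 2.1 kcal/mol serves as the estimate of the one in the conductor-like model of acetonitrile; the margin on that is 1.6 kcal/mol, the span's greatest distance from the median; such a margin leaves the continuum model's own error aside; with 1.6 kcal/mol of margin on 2.1 kcal/mol, eight cases of ten share the sign of the shift, while its size runs from -3.6 kcal/mol to -0.5 kcal/mol. For the step at hand, 49.5 kcal/mol less 2.1 kcal/mol gives 47.4 kcal/mol; in the conductor-like model of acetonitrile the calculation finds 46.9 kcal/mol, a distance of 0.5 kcal/mol, inside the margin; the barrier in the gas phase, left as it is, lies 2.6 kcal/mol from the value computed in the conductor-like model of acetonitrile.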